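`C/[N:7]=[N+:5](\C)[N-:6]c1ccccc1.FC(F)(F)[C:3]#[CH:1]>>C[N:7]1[N:5](C)[N:6](c2ccccc2)[CH:1]=[C:3]1C(F)(F)F`

`C/[N:7]=[N+:5](\C)[N-:6]c1ccccc1.CO[C:3]#[CH:1]>>CO[C:3]1=[CH:1][N:6](c2ccccc2)[N:5](C)[N:7]1C`

The two reactions shown share their class: either one, taken from left to right as drawn, is a 1,3-dipolar cycloaddition of an azimine to an alkyne.

One group is changed between the two drawings: the trifluoromethyl member has a trifluoromethyl group on C3 of its alkyne, and the methoxy member has a methoxy group on that carbon. On the left-hand side of each reaction stand two separate molecules. One is the azimine, a chain of three nitrogens: N7 carries a methyl group and is double-bonded to N5, N5 carries a methyl group and a formal plus charge, and N6 carries a phenyl group and a formal minus charge. The other is the terminal alkyne, with C1 bearing hydrogen and triple-bonded to C3. On the right-hand side of each reaction stands one molecule, built on a ring of five atoms: N7, N5, N6, C1 and C3. The right-hand side has two bonds that the left-hand side lacks: N7-C3 forms and N6-C1 forms. No link between two atoms is gone in the drawing. N7-N5 drops to a single bond, and C3-C1, triple on the left-hand side, is double on the right-hand side. The formal charges on N5 and N6 are gone. The changed group sits directly on C3, an atom whose bonds change, on both sides of each reaction: on the left-hand side at the end of the triple bond, on the right-hand side on a ring carbon bonded to N7 and C1. The trifluoromethyl group is attached through its carbon, the methoxy group through its oxygen.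

Neither the kind of energy nor the medium changes: each number is an electronic reaction energy in the gas phase; reaction energies are ranked with their signs, the more negative being the lower, and not ranked at 1.0 kcal/mol or less apart; a reaction energy is, for both members, the difference between the separate, relaxed molecules of the two sides, left-hand side subtracted from right-hand side; structures are not part of the comparison: reactants and products are those optimised at B3LYP-D3(BJ)/def2-SVP for both levels.

The reaction energies at B3LYP-D3(BJ)/def2-SVP are -63.7 kcal/mol (the trifluoromethyl member) and -64.3 kcal/mol (the methoxy member): too close to call, the difference being 0.6 kcal/mol.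

The trifluoromethyl member's reaction energy at B3LYP-D3(BJ)/def2-TZVP amounts to -54.6 kcal/mol, the methoxy member's to -56.2 kcal/mol: a difference of 1.6 kcal/mol, and the methoxy member lies lower.

The difference, the methoxy member's reaction energy less the trifluoromethyl member's, is what a formal exchange would cost or give: the methoxy member's reaction forwards together with the trifluoromethyl member's backwards.

On going from B3LYP-D3(BJ)/def2-SVP to B3LYP-D3(BJ)/def2-TZVP the reaction energy of the trifluoromethyl member shifts by +9.1 kcal/mol, the one of the methoxy member by +8.1 kcal/mol; the difference between the two changes by 1.0 kcal/mol, from -0.6 kcal/mol to -1.6 kcal/mol.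

Within the class (570 counted pairs from 377 reactions), the median sizes are 9.5 kcal/mol for the shift of a reaction energy and 1.1 kcal/mol for the change of a difference; in eight pairs out of ten the change stays at 1.8 kcal/mol or less; ranking is possible at B3LYP-D3(BJ)/def2-SVP for 447 pairs: at B3LYP-D3(BJ)/def2-TZVP the ranking comes out the same in 411, opposite in none, too close to call in 36; this pair was itself counted.

Looking ahead to the next pair of this class, the difference at B3LYP-D3(BJ)/def2-TZVP can be put equal to the one at B3LYP-D3(BJ)/def2-SVP, a rule that is off by 1.8 kcal/mol or less eight times out of ten; in 411 of the 447 ranked pairs the lower member stays the same; one reaction energy alone shifts by 9.5 kcal/mol in the median, at least double the 1.1 kcal/mol of a difference; what is measured is the change of level, not the error of either level.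

In this pair the difference changes by 1.0 kcal/mol, within the rule's 1.8 kcal/mol; no ranking can be given at B3LYP-D3(BJ)/def2-SVP; at B3LYP-D3(BJ)/def2-TZVP the methoxy member is the lower.

How often such an estimate holds was counted on some computed cases of the class; for further cases it may hold less often.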